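`C[c:9]1[n:5][n:7][cH:8][n:2][n:4]1.C[C:1]#[C:10]Br`

Question: which bonds change in the step below, and how large is the correction to its barrier? The structures show a methyl group on C9 and a hydrogen on C8 of the six-membered ring, whose other four atoms are nitrogen, and a methyl group on C1 and a bromine on C10 of the alkyne: `C[c:9]1[n:5][n:7][cH:8][n:2][n:4]1.C[C:1]#[C:10]Br>>C[C@:9]12[N:5]=[N:7][C@H:8]([N:2]=[N:4]1)[C:1](C)=[C:10]2Br`. The step drawn here, read from left to right, is a Diels-Alder reaction of an azine with an alkyne. In the ring, C9 and C8 stand opposite each other, with N5 and N7 on one side and N2 and N4 on the other. C9-C10 forms, joining the methyl-bearing ring carbon to the bromine-bearing alkyne carbon, and C8-C1 forms, joining the hydrogen-bearing ring carbon to the methyl-bearing alkyne carbon. C9-N4, C9-N5, N2-C8 and N7-C8 each drop to a single bond, N4-N2 and N5-N7 each rise to a double bond, and C10-C1 goes from triple to double. New in the product is a bicyclic skeleton with three two-atom bridges between C9 and C8. C9 now bears a methyl group, N4, N5 and C10; C8 bears a hydrogen, N2, N7 and C1. The class here is one where two molecules meet at the saddle point; the barriers stand above the separated molecules, and B3LYP-D3(BJ)/def2-SVP, gas phase, supplied energies, geometries and harmonic frequencies. A barrier with zero-point energy is the electronic barrier plus the change in the energy that vibrations retain at absolute zero. This step's barrier is 15.9 kcal/mol in electronic energy and 17.1 kcal/mol with zero-point energy: a correction of +1.2 kcal/mol. 182 of this class's steps give a median correction of +1.1 kcal/mol; their middle four fifths span +0.8 kcal/mol to +1.5 kcal/mol; the step told here lies inside that range. The class's lesson for a further step: electronic barrier plus 1.1 kcal/mol for the barrier with zero-point energy; a margin of 0.4 kcal/mol covered at least four in five counted steps. Here: 15.9 kcal/mol plus 1.1 kcal/mol makes 17.0 kcal/mol, against 17.1 kcal/mol computed: 0.1 kcal/mol apart, inside the margin.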